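Bonds to sort out in `FC(F)([C@:3]1(N(N=C(c2ccccn2)[CH2:2]1)C(=O)Cc1ccccc1)[O:8][C:5](=[O:6])C)F>>[OH:6][C:5](=[O:8])C.FC(F)([c:3]1n(C(=O)Cc2ccccc2)nc(-c2ncccc2)[cH:2]1)F`: O6-H2 forms, while O8-C3 and C2-H2 break. The reaction is a loss of acetic acid from an acetate.

Now the neighbours. C3 holds the trifluoromethyl group, O8 of the acetate, a ring nitrogen with the phenylacetyl group on it, and C2. C2 is the ring methylene, carrying H2 and one other hydrogen, and its other ring neighbour is the carbon bearing the pyridyl group. The reactant's ring has five atoms, two of them nitrogen. O6 is the carbonyl oxygen on C5, and in acetic acid it carries the former H2. Also from the drawings: C5-O6 turns into a single bond, C5-O8 turns into a double bond, and C3-C2 gains double-bond character.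

Open questions for the saddle point. How far has O8 moved from C3? How far has H2 moved from C2 toward O6? How long are the two breaking bonds and the forming one there, and what bond orders go with them? What has happened to the two carbon-oxygen bonds at C5?

For reference, the reactant has O8-C3 measuring 1.41 Å at the start of the path and C2-H2 at 1.09 Å in the path's first minimum. The product has O6-H2 at 0.98 Å at the product end. The saddle point shows 1.35 Å for O6-H2 and 1.93 Å for O8-C3 and 1.28 Å for C2-H2 at the saddle point.

Wiberg bond orders were computed with GFN2-xTB. Around H2 and O8, the saddle point has a bond order of 0.31 for O6-H2 in the transition structure, a bond order of 0.36 for O8-C3 and a bond order of 0.50 for C2-H2. Around the acetate carbon sit a bond order of 1.47 for C5-O6 and a bond order of 1.41 for C5-O8. In the ring, the carbon-carbon bond carries a bond order of 1.16 for C3-C2.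

How high is the climb, and how do the two sides compare? The origin of the structures and energies is a neural network potential named OrbMol v2. The potential was trained to match ωB97M-V with def2-TZVPD. Each electronic energy includes a correction from a small network trained on like steps at the potential's target DFT level. For the energies, barriers count from the path's first minimum, as gas-phase electronic energy. The climb comes to a barrier of 39.3 kcal/mol. As for the balance of the two sides, the calculation finds an energy of reaction of -8.6 kcal/mol, between the path's two minima, the products staying together as one complex. The barrier comes from one starting conformer. Electronic energies include no zero-point energy, while a hydrogen moves in this step.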